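Question: what barrier does the step `COC(=O)CC[C:1]([CH2:7]CC(=O)OC)=[O+:6][O-:8]>>COC(=O)CC/[C:1](=[CH:7]\CC(=O)OC)[O:6][OH:8]` have, where does it stand among steps of its class, and what allowance does a next step of that class take?

In the reactant `COC(=O)CC[C:1]([CH2:7]CC(=O)OC)=[O+:6][O-:8]`, a carbonyl oxide, C1 bears no hydrogen and carries two identical arms, each a two-carbon chain ending in a methyl ester group. C1 is doubly bonded to O6. O6 bears the formal positive charge and stands between C1 and the terminal O8, which bears the formal negative charge. C7 is the methylene carbon of one arm, directly bonded to C1. It carries H7 and one further hydrogen, and its remaining neighbour is a methylene group bonded to the carbonyl carbon of the ester.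

The step drawn here, read from left to right, is a 1,4-shift of a hydrogen from the syn alkyl group of a carbonyl oxide to its end oxygen.

The C7-H7 bond breaks and the O8-H7 bond forms. The chain between the two ends of this shift runs through C7, C1, O6 and O8, three bonds long. The product `COC(=O)CC/[C:1](=[CH:7]\CC(=O)OC)[O:6][OH:8]` is a vinyl hydroperoxide: C7-C1 rises to a double bond, C1-O6 drops to a single bond, O8 now bears the former H7, and C7 carries one hydrogen beside its chain. O6 and O8 have no formal charge in it.

The geometries come from B3LYP-D3(BJ)/def2-SVP; the barriers, electronic energies in the gas phase, count from the reactant at its lowest located minimum. -1.4 kcal/mol: by so much this step's barrier moves from B3LYP/def2-SVP, 17.7 kcal/mol, to B3LYP-D3(BJ)/def2-SVP, 16.3 kcal/mol. The median move among 63 steps of its class computed alike is +0.2 kcal/mol; eight of ten are found in the span from -0.4 kcal/mol to +1.9 kcal/mol: this step lies under the lower end of that span. At +0.2 kcal/mol the class's median move adds little, so the allowance matters most; the B3LYP-D3(BJ)/def2-SVP barrier of a next step computed alike is estimated from its B3LYP/def2-SVP barrier by adding the class's median, and 1.7 kcal/mol is the allowance: eight of ten or more of the counted steps lay inside. Taken as it is, this step's barrier at B3LYP/def2-SVP misses the one at B3LYP-D3(BJ)/def2-SVP by 1.4 kcal/mol; adding the median gives 17.9 kcal/mol and leaves 1.6 kcal/mol: within the allowance; for this one step adding the median widens the miss; that allowance is the span's longer side from the median: a step can lie beyond the end nearer the median and within the allowance. The 63 steps counted include this step.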